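In `C=[CH:3]CC1C=C1.N=[C:4]=[NH:2]>>[H]/N=[C:4](/[NH2:2])[C:3](=C)CC1C=C1` the reacting carbon C3 is the inner carbon of a terminal alkene: it carries H3, its double bond runs to a methylene end, and a singly bonded methylene group links it to a cyclopropene ring, a ring of three carbons with one double bond in it. The partner is the parent carbodiimide, where C4 stands between two nitrogens with a double bond to each, and N2 and the other nitrogen each bear one hydrogen. The bonds that change in this step: a carbon-carbon bond forms, a hydrogen-nitrogen bond forms, a carbon-hydrogen bond breaks and a carbon-nitrogen double bond becomes a single bond; the members of its class, steps that start from two molecules, drawn from a public data set and recomputed here, share this pattern. The class takes in which changing bonds share an atom and leaves out all else in a structure; in size the members go up to 10 non-hydrogen atoms. C4 carries no hydrogen and has the two nitrogens as its sole neighbours, while one carbon separates C3 from the cyclopropene ring. H3 moves from carbon to nitrogen: the C3-H3 bond breaks and the N2-H3 bond forms. In the same step the C4-C3 bond forms, and C4-N2 drops to a single bond. At the saddle point C3, C4, N2 and H3 make up a ring of four atoms. The product is an amidine: C4 now bears C3, and N2 is an amino group with two hydrogens. Both barriers are electronic energies in the gas phase, counted from the separated molecules, on geometries from B3LYP-D3(BJ)/def2-SVP. Between M06-2X/def2-TZVP and ωB97M-V/def2-TZVP this step's barrier moves by -0.8 kcal/mol: from 63.0 kcal/mol to 62.2 kcal/mol. Over 76 steps of the class, computed alike, that change has a median of -0.9 kcal/mol; its middle eight tenths run from -1.6 kcal/mol to +0.5 kcal/mol: this step lies inside that span. The class moves by -0.9 kcal/mol in the median, by less than its allowance; on a single step the median may help or not; for a next step of this class computed alike, add the class's median to its barrier at M06-2X/def2-TZVP and allow 1.4 kcal/mol either way for the barrier at ωB97M-V/def2-TZVP: eight of ten or more of the counted steps lay inside. With nothing added this step's barriers at M06-2X/def2-TZVP and at ωB97M-V/def2-TZVP lie 0.8 kcal/mol apart; once the median is added the distance is 0.1 kcal/mol (the sum: 62.1 kcal/mol): within the allowance. This step belongs to the 76 steps counted.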